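What happens in `CC(=O)Oc1ccc([C:6]#[N+:7][S-:2])cc1.N#C[C:1]#[C:5]C#N>>CC(=O)Oc1ccc(-[c:6]2[n:7][s:2][c:5](C#N)[c:1]2C#N)cc1`, and how high is its barrier?

Start with the bonds. C6-C1 forms and S2-C5 forms, and these are the two new bonds of the step. No bond has to break outright. C6-N7 and C1-C5 are both triple as drawn on the left, and both are ring bonds on the right.

Now take the partners one at a time. In `CC(=O)Oc1ccc([C:6]#[N+:7][S-:2])cc1` the atoms C6, N7 and S2 are joined in a row. C6 carries the benzene ring, N7 bears a formal positive charge and S2 bears a formal negative charge. The ring also carries an acetate ester, attached through oxygen at the position opposite C6. None of the ester's atoms bears a label, and neither do the atoms of the benzene ring, so all of that comes through the step as it went in.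

In `N#C[C:1]#[C:5]C#N` the atoms C1 and C5 are the two carbons of the central triple bond, and each carries a cyano group. Both carbons bear the same group, so either way of pairing the ends gives one and the same product.

Join the ends of the row to those two carbons, C6 to C1 and S2 to C5, and a ring closes. Walk round it in `CC(=O)Oc1ccc(-[c:6]2[n:7][s:2][c:5](C#N)[c:1]2C#N)cc1`: C6, N7, S2, C5, C1, five atoms in all. Sulfur and nitrogen are neighbours in that ring, which makes it an isothiazole. The formal charges on N7 and S2 are gone from the drawing. The two cyano groups now sit on the neighbouring ring atoms C5 and C1, and the benzene ring with its ester sits on C6.

So much for the structures. How high is the pass between the two sides?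

Energies are electronic, at B3LYP-D3(BJ)/def2-SVP; the barrier is counted from the complex of the two partners; each number in a solvent rests on single points at the gas-phase geometries and is set against the gas phase; 0.5 kcal/mol or less counts as about the same. For this step the calculation finds a barrier of 9.0 kcal/mol in the gas phase. In acetonitrile the conductor-like model lowers the barrier by 0.2 kcal/mol and SMD raises it by 0.3 kcal/mol: both count as about the same as in the gas phase. In toluene the conductor-like model lowers the barrier by 0.2 kcal/mol and SMD raises it by 0.5 kcal/mol: both count as about the same as in the gas phase. In the conductor-like model the barrier comes out about the same in acetonitrile and in toluene: 0.0 kcal/mol apart. By charge is meant the IAO charge. The labelled atoms are C6, N7 and S2 of `CC(=O)Oc1ccc([C:6]#[N+:7][S-:2])cc1` and C1 and C5 of `N#C[C:1]#[C:5]C#N`: C6-C1 and S2-C5 form between them, and C6-N7 and C1-C5 change from triple bonds to ring bonds. Signs aside, the labelled atoms bear 0.24 e more charge at the transition state than at the reactant end of the path. Of every 100 steps computed alike whose labelled atoms bear over 0.10 e more charge, signs aside, at the transition state, acetonitrile in the conductor-like model lowers the barrier in 62, leaves it about the same in 21 and raises it in 17: this step is one of the 21 with about the same barrier; in SMD acetonitrile leaves this step's barrier about the same.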